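Let us start with what is drawn on the board. The reactant is `C=Cc1c(N)c1=O`, with labels `C=C[c:2]1[c:1](N)[c:8]1=O`: a three-membered carbon ring made of C1, C2 and C8. C8 carries the carbonyl oxygen, C1 carries the amino group, and C2 carries the vinyl group. The product is `C=C[C:2](=[C:8]=O)[C-:1]=[NH2+]`, an open chain. In it C8 still has its oxygen and is drawn doubly bonded to C2, while C1 bears a formal negative charge next to a positively charged nitrogen. The bond C8-C1 breaks, and no new bond is drawn in its place. The whole step is `C=C[c:2]1[c:1](N)[c:8]1=O>>C=C[C:2]([C-:1]=[NH2+])=[C:8]=O`.

What would we say from these drawings alone? A forecaster who saw only the structures reasoned that cutting a carbon-carbon bond with nothing formed in return should be costly. It reasoned that the amino group feeds the ring and should stabilise the reactant. The forecaster thought that the open, carbene-like product would hardly lie below the ring, so it expected the summit to come when the bond is largely gone. The forecaster pictured one bond stretching continuously while the ketene and iminium ends develop alongside, so it expected no plateau and no hidden second event on the way.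

Now we walk along the path, and we need our conventions on the board: barriers are counted from the minimum at the reactant end of the path; unless something else is named they are given in electronic energy, in the gas phase, at B3LYP-D3(BJ)/def2-SVP. For the bookkeeping of the bond, by bond order is meant the Wiberg bond order in the IAO basis, by charge the IAO charge.

We look at the ring bond between the carbonyl carbon and the amino-bearing carbon at the start of the stretch: 1% into the stretch of the path in which the bonds change, the electronic energy at B3LYP-D3(BJ)/def2-SVP in the gas phase stands at 18.3 kcal/mol above the minimum at the reactant end of the path; C8-C1 is 1.43 Å long (bond order 0.97).

How high is the summit? The calculation finds a 28.2 kcal/mol barrier in electronic energy above the minimum at the reactant end of the path at B3LYP-D3(BJ)/def2-SVP in the gas phase. Right beside it, on the same geometries, stands a 28.7 kcal/mol barrier in electronic energy above the minimum at the reactant end of the path at ωB97M-V/def2-TZVP//B3LYP-D3(BJ)/def2-SVP in the gas phase. On the height, the blind forecast of 28.0 kcal/mol for the barrier in electronic energy above the minimum at the reactant end of the path at B3LYP-D3(BJ)/def2-SVP in the gas phase was 0.2 kcal/mol too low, which counts as a hit.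

Where along the stretch does that summit sit? In the computed path the transition state comes at 38% of the stretch of the path in which the bonds change. For the breaking bond itself, C8-C1 reaches half of its change at 39% of that stretch. As to the position of the saddle point: the blind forecast that the transition state would be late does not hold: judged by how far the bond changes have come, the transition state is central.

Next we move on toward the product end and look again at the same pair of carbons, now that the ring is opening into the chain: 75% into the stretch of the path in which the bonds change, the electronic energy at B3LYP-D3(BJ)/def2-SVP in the gas phase stands at 17.8 kcal/mol above the minimum at the reactant end of the path; C8-C1 is 2.05 Å long (bond order 0.41).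

What remains is the shape of the whole profile. The blind forecast that the path would run in one stage holds: the path runs in one stage.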